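The groups on and next to the reacting atoms can be read off the reaction as drawn: `C/[C:1](=[CH:5]/[C:7](CC#N)=[O:4])[O:8][SiH:6](C)C>>C[C:1](/[CH:5]=[C:7](/CC#N)[O:4][SiH:6](C)C)=[O:8]`. The step drawn here, read from left to right, is a 1,5-shift of a silyl group between the two oxygens of a silyl enol ether of a 1,3-dicarbonyl compound.

What does the reactant carry at its reacting atoms? C1 bears a methyl group and O8, and a double bond joins it to C5. C5 carries one hydrogen and is joined by a single bond to C7. C7 holds a double bond to O4 and a cyanomethyl group, in which a methylene carbon stands between C7 and the cyano group. So the molecule has one carbonyl oxygen, O4, and one oxygen, O8, that links carbon to silicon.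

What sits on the silicon? Si6 bears one hydrogen and two methyl groups, and its fourth bond goes to O8. These three substituents remain on Si6 in the step as drawn, as the methyl group remains on C1 and the cyanomethyl group on C7.

Which bonds to silicon change? The O8-Si6 bond breaks and the O4-Si6 bond forms.

What happens along the chain between the two oxygens, O8, C1, C5, C7, O4? C1-O8 rises to a double bond, and C5-C1 drops to a single bond. C7-C5 rises to a double bond, and O4-C7 drops to a single bond.

What is new in the product? C1 now bears a carbonyl group beside its methyl group, and the silyl group sits on O4, attached to C7. The carbon-carbon double bond now lies between C5 and C7.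

Counted from the reactant at its lowest located minimum: electronic energies, gas phase, geometries from B3LYP-D3(BJ)/def2-SVP throughout. This step's barrier is 8.9 kcal/mol at B3LYP-D3(BJ)/def2-SVP and 8.8 kcal/mol at ωB97M-V/def2-TZVP: it moves by -0.1 kcal/mol. That move has a median of +0.1 kcal/mol in its class (100 steps computed alike) and runs from -0.4 kcal/mol to +0.6 kcal/mol in eight of ten: this step lies inside that span. Between B3LYP-D3(BJ)/def2-SVP and ωB97M-V/def2-TZVP the class's median move is small, +0.1 kcal/mol: on a next step of this class computed alike it is the allowance that counts: 0.5 kcal/mol around the barrier at B3LYP-D3(BJ)/def2-SVP with the median added, as in eight of ten or more of these steps. On this step itself 8.9 kcal/mol with the median added gives 9.0 kcal/mol, 0.2 kcal/mol from the 8.8 kcal/mol at ωB97M-V/def2-TZVP: within that allowance; with nothing added the two barriers lie 0.1 kcal/mol apart; this step is one of the 100 steps counted.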